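Let us put the reactant on the board, `c1cncc(/[CH:9]=[CH:8]\[CH2:6][O:5][CH:3]=[CH2:7])c1`, and read what sits where. O5 links the allylic methylene C6 to the vinyl carbon C3, and C3 is doubly bonded to the terminal methylene C7. On the other arm, C6 is joined to C8, C8 is doubly bonded to C9, and C9 bears the pyridyl ring, cis to C6 across that alkene. In the product `c1cncc([C@@H:9]([CH2:7][CH:3]=[O:5])[CH:8]=[CH2:6])c1` the bond C7-C9 forms and O5-C6 breaks. C3-O5 rises to a double bond, and so does C6-C8. C7-C3 drops to a single bond, as does C8-C9. C9 ends up a stereocentre, and the oxygen ends up in an aldehyde. The reacting atoms form a ring of six atoms at the saddle point, in the boat shape.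

What would one say without a computer? The forecaster reasoned that the pyridyl ring on C9 should stabilise by conjugation the character developing there. It also thought that the cis alkene should lift the reactant somewhat, and that the boat should cost only a small penalty over a chair. For the reaction energy, the forecaster argued that the new carbonyl should pay well, and that losing the conjugation between ring and alkene should trim the driving force.

Now we need a convention: energies are given in electronic energy at ωB97M-V/def2-TZVP//B3LYP-D3(BJ)/def2-SVP in the gas phase, unless something else is named, and a barrier is counted from the reactant at its lowest located minimum. For the height of the saddle point we find a barrier in electronic energy above the reactant at its lowest located minimum at ωB97M-V/def2-TZVP//B3LYP-D3(BJ)/def2-SVP in the gas phase that comes to 41.0 kcal/mol. The blind forecast of 30.5 kcal/mol for the barrier in electronic energy above the reactant at its lowest located minimum at ωB97M-V/def2-TZVP//B3LYP-D3(BJ)/def2-SVP in the gas phase came out 10.5 kcal/mol too low. Across the whole step, the two sides are separated by a -14.9 kcal/mol reaction energy in electronic energy between the separate, relaxed molecules of the two sides at ωB97M-V/def2-TZVP//B3LYP-D3(BJ)/def2-SVP in the gas phase. On that quantity, the blind forecast of -14.0 kcal/mol for the reaction energy in electronic energy between the separate, relaxed molecules of the two sides at ωB97M-V/def2-TZVP//B3LYP-D3(BJ)/def2-SVP in the gas phase came out 0.9 kcal/mol too high, which counts as a hit.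

The same saddle point carries other numbers as well: keeping the structures of the saddle point and of the minima on both sides as B3LYP-D3(BJ)/def2-SVP gave them, the barrier in electronic energy above the reactant at its lowest located minimum in the gas phase is 34.1 kcal/mol at B3LYP-D3(BJ)/def2-SVP, 32.7 kcal/mol at B3LYP-D3(BJ)/6-31G(d), 37.8 kcal/mol at PBE0-D3(BJ)/def2-SVP, 39.5 kcal/mol at ωB97X-D/6-311+G(d,p) and 41.0 kcal/mol at ωB97M-V/def2-TZVP. Set against the geometry's own level, we go through them one at a time. In electronic energy in the gas phase, the change from B3LYP-D3(BJ)/def2-SVP to B3LYP-D3(BJ)/6-31G(d)//B3LYP-D3(BJ)/def2-SVP lowers the barrier, counted from the reactant at its lowest located minimum, by 1.3 kcal/mol. With the other hybrid functional, in electronic energy in the gas phase, the change from B3LYP-D3(BJ)/def2-SVP to PBE0-D3(BJ)/def2-SVP//B3LYP-D3(BJ)/def2-SVP raises the barrier, counted from the reactant at its lowest located minimum, by 3.8 kcal/mol. And finally, in electronic energy in the gas phase, the change from B3LYP-D3(BJ)/def2-SVP to ωB97X-D/6-311+G(d,p)//B3LYP-D3(BJ)/def2-SVP raises the barrier, counted from the reactant at its lowest located minimum, by 5.5 kcal/mol.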